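`CCCC[C@:4]1([Cl:9])[N:2]=[N:8]1`

A butyl chain and a chlorine atom, Cl9, sit on C4, the one carbon in the three-membered ring of the reactant `CCCC[C@:4]1([Cl:9])[N:2]=[N:8]1`; the two other ring atoms, N2 and N8, are nitrogens joined by a double bond and carry no substituent. The step as drawn is `CCCC[C@:4]1([Cl:9])[N:2]=[N:8]1>>CCCC[C:4][Cl:9].[N:2]#[N:8]`. As drawn, from left to right, this step is a loss of dinitrogen from a diazirine to a carbene. On the left stands a single neutral molecule, and on the right stand two neutral molecules: the carbene `CCCC[C:4][Cl:9]` and dinitrogen `[N:2]#[N:8]`. C4-N2 and C4-N8 both break in this step, which opens the ring and parts the two nitrogens from C4. No bond between previously unbonded atoms is new on the product side. N2-N8, drawn as a double bond in the reactant, is drawn as a triple bond in dinitrogen. C4 holds four bonds in the reactant and two in the carbene. Throughout this class one molecule becomes two; everything here is at B3LYP-D3(BJ)/def2-SVP in the gas phase, the geometries and harmonic frequencies too; both reaction energies are taken between the separate, relaxed molecules of the two sides, the reactant side's energy being taken off the product side's. This step's reaction energy: 15.3 kcal/mol in electronic energy, 10.8 kcal/mol with zero-point energy; the correction is -4.5 kcal/mol. The correction is a change in zero-point energy, the energy that every vibration keeps even at absolute zero: one molecule ends as two, so some vibrations have turned into free motion, and the product side holds less zero-point energy. Across all classes, over 8,144 computed steps in which one molecule becomes two (none larger than 24 non-hydrogen atoms), the correction has a median of -3.8 kcal/mol, and four in five lie between -5.0 kcal/mol and -2.4 kcal/mol; a step of an unknown class can go by this: take 3.8 kcal/mol off its electronic reaction energy, give or take 1.4 kcal/mol. Counting this class alone, 107 steps give a median correction of -4.1 kcal/mol, four in five between -4.4 kcal/mol and -3.2 kcal/mol; this step's own correction lies under that range. The reaction energy with zero-point energy of a further step of this class is estimated by its electronic reaction energy less 4.1 kcal/mol, the margin being 0.9 kcal/mol, as far as that range reaches from the median; it is the correction's spread that the margin measures: how accurate the reaction energy is at this level is another matter. For this step the count of molecules alone leads to 11.5 kcal/mol, the calculation to 10.8 kcal/mol: a gap of 0.7 kcal/mol, inside the count's margin of 1.4 kcal/mol. By the class's median, 15.3 kcal/mol less 4.1 kcal/mol, the estimate for this step is 11.2 kcal/mol: a gap of 0.4 kcal/mol to the computed 10.8 kcal/mol, inside the class's margin of 0.9 kcal/mol; here the class's rule comes nearer; a step beyond the end of the class's range that lies nearer the median can still lie inside the class's margin, which is that range's longer side. This step's electronic reaction energy is better taken from ωB97M-V/def2-TZVP, which on the same geometries gives +9.2 kcal/mol.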